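Start with what sits on the reacting atoms. The diene `[CH2:3]=[C:6](C)[C:9](=[CH2:5])F` carries a methyl group on C6 and a fluorine on C9, its two inner carbons, while its ends, C3 and C5, are bare methylene groups. The imine `CC/[CH:1]=[N:8]/C` has an ethyl group on its carbon C1 and a methyl group on its nitrogen N8. The whole step, as drawn, is `C[C:6](=[CH2:3])[C:9](F)=[CH2:5].CC/[CH:1]=[N:8]/C>>CC[C@@H:1]1[CH2:3][C:6](C)=[C:9](F)[CH2:5][N:8]1C`.

As drawn, from left to right, this step is a hetero-Diels-Alder reaction of a diene with a heterodienophile.

C3-C1 and C5-N8 form, and a six-membered ring closes around N8. C6-C9 rises to a double bond, while C3-C6, C9-C5 and C1-N8 each drop to a single bond.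

The forecaster reasoned that an imine with only alkyl groups on carbon and nitrogen would be a poor dienophile. The forecaster judged the diene reasonably nucleophilic through its methyl group. A barrier above that of an activated partner should follow. The forecaster also reasoned that trading three pi bonds for two sigma bonds and one pi bond would release energy. It expected less energy back than from an all-carbon case because the carbon-nitrogen pi bond given up would be comparatively strong.

Now for figures: unless the sentence names something else, read every energy as electronic energy at ωB97M-V/def2-TZVP on geometries from B3LYP-D3(BJ)/def2-SVP in the gas phase and every barrier as measured from the separated molecules. The calculation finds a 27.1 kcal/mol barrier in electronic energy above the separated molecules at ωB97M-V/def2-TZVP//B3LYP-D3(BJ)/def2-SVP in the gas phase. The blind forecast of 27.0 kcal/mol for the barrier in electronic energy above the separated molecules at ωB97M-V/def2-TZVP//B3LYP-D3(BJ)/def2-SVP in the gas phase was 0.1 kcal/mol too low, which counts as a hit.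

A chemist planning a reaction will want the other kinds of energy too. Zero-point energy brings a 28.6 kcal/mol barrier in electronic energy with zero-point energy above the separated molecules at ωB97M-V/def2-TZVP//B3LYP-D3(BJ)/def2-SVP in the gas phase. Enthalpy brings a 28.0 kcal/mol barrier in enthalpy above the separated molecules at ωB97M-V/def2-TZVP//B3LYP-D3(BJ)/def2-SVP in the gas phase.

The barrier that sets the rate of a step is the gap between the saddle point and the starting molecules with heat and molecular motion counted in. For this step the first such figure is a 41.8 kcal/mol barrier in free energy (harmonic, 1 atm) above the separated molecules at ωB97M-V/def2-TZVP//B3LYP-D3(BJ)/def2-SVP in the gas phase. The treatment of low modes brings in a 42.2 kcal/mol barrier in free energy (low modes after Grimme, 1 atm) above the separated molecules at ωB97M-V/def2-TZVP//B3LYP-D3(BJ)/def2-SVP in the gas phase. The standard state comes next, with a 39.9 kcal/mol barrier in free energy (harmonic, 1 M) above the separated molecules at ωB97M-V/def2-TZVP//B3LYP-D3(BJ)/def2-SVP in the gas phase. Both changes in one figure give a 40.3 kcal/mol barrier in free energy (low modes after Grimme, 1 M) above the separated molecules at ωB97M-V/def2-TZVP//B3LYP-D3(BJ)/def2-SVP in the gas phase.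

Now the far end of the step. The path ends with a -31.9 kcal/mol reaction energy in electronic energy between the minima at the two ends of the path at ωB97M-V/def2-TZVP//B3LYP-D3(BJ)/def2-SVP in the gas phase. Beside it stands a -31.4 kcal/mol reaction energy in electronic energy between the minima at the two ends of the path at B3LYP-D3(BJ)/def2-SVP in the gas phase. The step also has a -32.3 kcal/mol reaction energy in electronic energy between the separate, relaxed molecules of the two sides at ωB97M-V/def2-TZVP//B3LYP-D3(BJ)/def2-SVP in the gas phase. The blind forecast of -30.0 kcal/mol for the reaction energy in electronic energy between the separate, relaxed molecules of the two sides at ωB97M-V/def2-TZVP//B3LYP-D3(BJ)/def2-SVP in the gas phase was 2.3 kcal/mol too high.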